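How high is the barrier for this motion? I turn to the drawing: `C[C@@H]1CCc2c(C#N)[c:6]([NH:4][C:2](c3ccnc[n:3]3)=[O:5])[s:7]c2C1`. I see a thiophene ring with a saturated carbon ring fused to it, and that carbon ring carries a methyl group. On the thiophene, C6 sits between S7 and the carbon bearing a nitrile group. C6 holds N4, N4 holds H4, and N4 joins the carbonyl carbon C2. What happens here is a turn about the carbon-nitrogen bond in an N-aryl amide. C2 carries O5 and a pyrimidine ring, and N3 of that ring is bonded to the ring carbon on C2. The origin of energies and coordinates is OrbMol v2, a neural network potential. If C2-N4 turns, O5 and the pyrimidine ring form one end of the axis, and H4 and C6 form the other.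

The drawing leaves me with questions. Which group faces O5 at each end of the path? How far does C2-N4 stretch on the way? Does N4 stay flat? Does H4 stay beside N3? Does the thiophene hold still on C6-N4?

I take the shape first. At the outset C6 stands on the side of O5, and at the finish H4 does. At the outset the dihedral angle O5-C2-N4-C6 is about 0°, at the top -119°, at the finish about -170°. At the top the torsion angle O5-C2-N4-H4 comes to 112°; it is about 180° at the outset and about 5° at the finish. At the top both groups on N4 lean away from O5, one on each face of the carbonyl plane. C2-N4 moves from 1.36 Å through 1.44 Å at the top to 1.37 Å. C2-O5 goes from 1.22 Å through 1.20 Å at the top to 1.21 Å. The sum of the three bond angles at N4 goes from 360° at the outset to about 340° at the top and to 360° at the finish. H4···N3 moves from 2.2 Å at the outset to 2.8 Å at the top and to 3.8 Å at the finish. C6-N4 turns as well on the way, and the departure from flat about C6-N4 reads about 45° at the top, against about 0° at the outset and about 60° at the finish.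

I check where my figures come from. OrbMol v2 stands in for ωB97M-V/def2-TZVPD. Now I turn to the energies. The scale is gas-phase electronic energy, from the starting minimum. I read a barrier of 21.6 kcal/mol. The path was followed from one initial conformer. The end lies 10.3 kcal/mol above the start, and I also read a return barrier of 11.3 kcal/mol. Only one of the two paths over the top was followed.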